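In `COC(=O)[C:5]1=[CH:3][C@H:6]2[C:8](=O)[O:10][C@@H:11]1[C:4](c1ccco1)=[CH:9]2>>COC(=O)[c:5]1[cH:3][cH:6][cH:9][c:4](-c2ccco2)[cH:11]1.O=[C:8]=[O:10]`, what becomes of C6-C8 and C11-O10, and which bonds are made?

As drawn, from left to right, this step is a retro-Diels-Alder loss of carbon dioxide from the bicyclic adduct of a 2-pyrone and an alkyne.

C6-C8 breaks and C11-O10 breaks, and no bond forms between atoms that stand apart on the left. The left side is one molecule, a bicycle with C6 and C11 as its bridgeheads, each carrying a hydrogen. Three bridges of two atoms span them: C3 and C5, joined by a double bond; C9 and C4, joined by a double bond; and the lactone bridge of C8 and O10, where C8 also carries a carbonyl oxygen. C5 bears the methyl ester group, and C4 bears the furyl ring through the ring carbon next to the furan oxygen.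

The right side is two molecules. C8 and O10 leave as carbon dioxide, and O10-C8 rises to a double bond. The six remaining carbons, in the order C3, C5, C11, C4, C9, C6, close up a benzene ring. C6-C3, C6-C9, C5-C11 and C11-C4 gain double-bond character, while C3-C5 and C9-C4, drawn double on the left, become bonds of that benzene ring. C5 and C4 are both bonded to C11, and the product is a methyl benzoate with the furyl ring at the meta position, with the hydrogen of C11 between the two groups.

The level is B3LYP-D3(BJ)/def2-SVP in the gas phase, for geometries and harmonic frequencies too; a reaction energy here is the product side's energy less the reactant side's, taken between the separate, relaxed molecules of the two sides; in this class one molecule becomes two; 298.15 K, every species an ideal gas at 1 atm.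

For this step the calculation gives a reaction energy of -45.8 kcal/mol in electronic energy and of -59.3 kcal/mol in free energy: its correction is -13.5 kcal/mol.

The entropy term alone comes to -12.4 kcal/mol: two molecules move and turn freely where one did, and what was vibration is now free motion; beside the entropy term stands -1.1 kcal/mol of zero-point energy and thermal enthalpy.

Over 8,144 computed steps of every class in which one molecule becomes two (up to 24 non-hydrogen atoms), the corrections centre on a median of -15.1 kcal/mol, with four in five between -17.1 kcal/mol and -13.3 kcal/mol; without a class to go by, the estimate is the electronic reaction energy less 15.1 kcal/mol, give or take 2.0 kcal/mol. The margin is too narrow for some kinds of splitting, though, which take off about 18 kcal/mol.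

In this class by itself 367 steps are counted: a median correction of -13.5 kcal/mol, with four in five from -14.4 kcal/mol to -12.9 kcal/mol; this step's own correction lies inside that range.

For a further step of the class: take 13.5 kcal/mol off its electronic reaction energy to obtain the one in free energy; margin 0.9 kcal/mol, that range's farthest reach from its median; a margin here is on the correction alone, not on the reaction energy's own accuracy.

For this step the count of molecules alone leads to -60.9 kcal/mol, the calculation to -59.3 kcal/mol: a gap of 1.6 kcal/mol, inside the count's margin of 2.0 kcal/mol.

With the class's median, -45.8 kcal/mol less 13.5 kcal/mol, the estimate for this step, -59.3 kcal/mol, meets the computed value to the tenth; of the two the class's rule lands nearer.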